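What happens to the bonds in `O=c1o[cH:1][cH:9][cH:3][cH:4]1.CC(=O)N(C)[CH:2]=[CH2:8]>>CC(=O)N(C)[C@@H:2]1[C@@H:1]2OC(=O)[C@@H:4]([CH:3]=[CH:9]2)[CH2:8]1`, and what barrier does the calculation give for this step? As drawn, from left to right, this step is a Diels-Alder reaction of a 2-pyrone with an alkene. In the pyrone `O=c1o[cH:1][cH:9][cH:3][cH:4]1`, C1 carries one hydrogen and is bonded to the ring oxygen, while C4 carries one hydrogen and is bonded to the carbonyl carbon. C9 and C3 lie between these two atoms, each with one hydrogen. In the alkene `CC(=O)N(C)[CH:2]=[CH2:8]`, C2 carries one hydrogen and an amide nitrogen, and that nitrogen also bears a methyl group and an acetyl group. C8 is the unsubstituted methylene end. Two bonds form: C4-C8 joins the methylene end to the pyrone carbon beside the carbonyl group, and C1-C2 joins the nitrogen-bearing alkene carbon to the pyrone carbon beside the ring oxygen. C9-C1 drops to a single bond, C4-C3 drops to a single bond, and C8-C2 drops to a single bond, while C3-C9 rises to a double bond. The product `CC(=O)N(C)[C@@H:2]1[C@@H:1]2OC(=O)[C@@H:4]([CH:3]=[CH:9]2)[CH2:8]1` has a new six-membered carbon ring through C1, C2, C8, C4, C3 and C9, and the ring oxygen and carbonyl carbon form a bridge from C1 to C4.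
Geometries from B3LYP-D3(BJ)/def2-SVP; on them electronic energies in the gas phase, barriers from the separated molecules. Between B3LYP/def2-SVP and B3LYP-D3(BJ)/def2-SVP this step's barrier moves by -11.2 kcal/mol: from 29.0 kcal/mol to 17.8 kcal/mol. Eight of ten of the 180 steps of its class computed alike show a move between -13.5 kcal/mol and -11.0 kcal/mol, with a median of -12.4 kcal/mol: this step lies inside that span. For a next step computed alike expect the barrier at B3LYP-D3(BJ)/def2-SVP within 1.4 kcal/mol of its barrier at B3LYP/def2-SVP plus the class's median: of the steps counted, eight of ten or more bear that out. Taken as it is, this step's barrier at B3LYP/def2-SVP misses the one at B3LYP-D3(BJ)/def2-SVP by 11.2 kcal/mol; the sum with the median, 16.6 kcal/mol, is 1.2 kcal/mol off, within the allowance. This step is itself among the 180 steps counted.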